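In `COC(OC)/[CH:5]=[CH:7]/[CH2:6][N:3]=[N+:2]=[N-:4]`, the reacting carbon C5 carries one hydrogen and a dimethoxymethyl group and is double-bonded to C7, and the methylene carbon C6, joined to C7, carries the azide group through N3. The product is `COC(OC)[C@H:5]([CH:7]=[CH2:6])[N:4]=[N+:2]=[N-:3]`, in which the azide group stands on C5 through N4, beside the dimethoxymethyl group, and C7 and C6 make up a vinyl group. The step drawn here, read from left to right, is a [3,3]-sigmatropic shift of an allylic azide (Winstein rearrangement). The azide chain of the reactant runs N3, N2, N4, with a formal positive charge on N2 and a formal negative charge on N4. In the product the chain runs N4, N2, N3, and the formal negative charge stands on N3. One bond forms and one breaks, at opposite ends of the allyl unit. N4-C5 forms, joining the terminal nitrogen of the azide to the carbon that bears the dimethoxymethyl group. N3-C6 breaks, which detaches the azide from the methylene carbon. C6-C7 rises to a double bond, and C7-C5 drops to a single bond. C5 is a stereocentre in the product, with hydrogen, N4, C7 and the dimethoxymethyl carbon as its four substituents, and it is drawn as one enantiomer. Every barrier is taken from the reactant at its lowest located minimum; no structure was relaxed in a solvent model: each such model acts on the gas-phase geometries as they are; every barrier here is an electronic energy at B3LYP-D3(BJ)/def2-SVP. The barrier of this step is 24.4 kcal/mol in the gas phase, 23.3 kcal/mol in a conductor-like polarizable continuum model of acetonitrile; the shift with the change of medium is -1.1 kcal/mol. Among the steps counted for the class, 140 in all, this change of medium moves the barrier by -1.7 kcal/mol in the median; -2.6 kcal/mol to -0.7 kcal/mol covers eight of ten steps; this step belongs to those counted and lies within that span. Where a further step of this class comes in, take 1.7 kcal/mol off its barrier in the gas phase to estimate the one in the conductor-like model of acetonitrile; that estimate has a margin of 1.0 kcal/mol, the farthest that the span runs from its median; the margin speaks of the shift alone and leaves open whether the continuum model is right; at 1.0 kcal/mol the margin is over half of the median's 1.7 kcal/mol: the rule says which way the barrier shifts rather than how far. Carried out on this step, the rule gives 24.4 kcal/mol less 1.7 kcal/mol, that is 22.7 kcal/mol, while the conductor-like model of acetonitrile gives 23.3 kcal/mol, a distance of 0.6 kcal/mol, inside the margin; had nothing been taken off, 1.1 kcal/mol would lie between the two.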